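`c1ccc(/[CH:3]=[CH:5]/[CH2:4][B:1]2OCCO2)nc1>>c1ccc([C@@H:3]([CH:5]=[CH2:4])[B:1]2OCCO2)nc1`

`Brc1ccc(/[CH:3]=[CH:5]/[CH2:4][B:1]2OCCO2)cc1>>Brc1ccc([C@H:3]([CH:5]=[CH2:4])[B:1]2OCCO2)cc1`

The pair shown is made of two reactions of a single class: from left to right as drawn, a 1,3-borotropic shift of an allylboron compound each time.

One change separates the two structures: the group on C3 is a 2-pyridyl ring in the 2-pyridyl member and a 4-bromophenyl ring in the 4-bromophenyl member. On the left-hand side, each member is an open three-carbon chain running C3, C5, C4, with the ring group at the C3 end and B1 at the C4 end, where C4 is a methylene. The boron belongs to a five-membered ring, closed by two oxygens and two carbons. The right-hand side of each member is an isomer of its left-hand side, with the same atoms connected differently: C4 is now a terminal methylene, and B1 is on C3.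

For both members, the bond changes are these. B1-C3 forms. B1-C4 breaks. C4-C5 rises to a double bond. C5-C3 drops to a single bond.

The changed group sits directly on C3, one of the atoms whose bonds change, on both sides. On the left, C5 and C4 stand between C3 and B1, so the group and B1 are at opposite ends of the chain. On the right, the group and B1 share C3, which also carries C5 and one hydrogen: four different neighbours, a stereocentre in each product. Inside the group, the 2-pyridyl member has its ring nitrogen next to the ring carbon bonded to C3. The 4-bromophenyl member has its bromine on the ring carbon opposite the one bonded to C3.

Neither the level nor the medium changes: each number is a reaction energy at B3LYP-D3(BJ)/def2-SVP in the gas phase; the structures of reactants and products were optimised once, at B3LYP-D3(BJ)/def2-SVP, and their harmonic frequencies come from that level too; a difference of 1.0 kcal/mol or less is too close to call; above that, the lower reaction energy is the more negative or less positive one; either member's reaction energy is a difference between the reactant and the product, each at its lowest located minimum: right-hand side less left-hand side; each free energy is that of ideal gases at 1 atm and 298.15 K.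

Taken in electronic energy, the reaction energy is 7.0 kcal/mol in the 2-pyridyl member's case and 6.1 kcal/mol in the 4-bromophenyl member's: a difference of 0.9 kcal/mol, too close to call.

The reaction energies in free energy are 6.9 kcal/mol (the 2-pyridyl member) and 5.7 kcal/mol (the 4-bromophenyl member): a difference of 1.2 kcal/mol, and the 4-bromophenyl member lies lower.

The difference, the 4-bromophenyl member's reaction energy less the 2-pyridyl member's, is what a formal exchange would cost or give: the 4-bromophenyl member's reaction forwards together with the 2-pyridyl member's backwards.

As the kind of energy changes, the 2-pyridyl member's reaction energy shifts by -0.1 kcal/mol, the 4-bromophenyl member's by -0.4 kcal/mol; that takes the difference from -0.9 kcal/mol to -1.2 kcal/mol: a change of 0.3 kcal/mol.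

In this class, where 88 pairs of 89 reactions are counted, one reaction energy shifts by 0.7 kcal/mol and a pair's difference by 1.5 kcal/mol (median sizes); in eight pairs out of ten the difference changes by 2.0 kcal/mol at most; for the 69 pairs that can be ranked in electronic energy, the ranking in free energy is the same in 63, reversed in none and too close to call in 6; this pair was itself counted.

For one more pair from the class, take the difference in free energy to be its value in electronic energy: within 2.0 kcal/mol of that value eight times out of ten; the ranking is kept in 63 of 69 ranked pairs; in this class one reaction energy alone shifts no more than a difference changes: 0.7 kcal/mol against 1.5 kcal/mol in the median; the accuracy of the harmonic treatment is not what these counts test.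

This pair's own difference changes by 0.3 kcal/mol between the two settings, within the rule's 2.0 kcal/mol; the call is too close in electronic energy; in free energy the lower reaction energy belongs to the 4-bromophenyl member.

How often such an estimate holds was counted on some computed cases of the class; for further cases it may hold less often.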